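What is the barrier of this step, and how does its number depend on what is counted? In `CO[C:9](=[CH2:7])/[CH:4]=[CH:6]/CCC/[CH:2]=[CH:1]/F>>CO[C:9]1=[CH:4][C@@H:6]2CCC[C@@H:2]2[C@@H:1](F)[CH2:7]1`, C9 carries a methoxy group, C1 carries a fluorine, and a chain of three methylene groups joins C6 to C2. C7-C1 forms and C6-C2 forms. C9-C4 rises to a double bond, while C7-C9, C4-C6 and C1-C2 each drop to a single bond. The product holds a six-membered ring fused to a five-membered ring.

The step drawn here, read from left to right, is an intramolecular Diels-Alder reaction.

From these structures the forecaster reasoned that the methoxy group would make the diene electron-rich. The forecaster thought the fluorine would activate only weakly. It expected the short tether to constrain the transition state and to raise the barrier. It reasoned that an intramolecular step would avoid a translational cost. It concluded that the barrier should be that of a constrained and modestly activated step. For the reaction energy, the forecaster reasoned that two pi bonds becoming two sigma bonds should make the step exothermic. It expected the new cis-fused rings and the fluorine's move off a vinylic carbon to temper that release.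

Now for the calculation. Here the level is ωB97M-V/def2-TZVP//B3LYP-D3(BJ)/def2-SVP in the gas phase, energies are told in electronic energy and a barrier is measured from the reactant at its lowest located minimum, save where something else is named. The bare electronic energy gives a barrier of 32.8 kcal/mol at ωB97M-V/def2-TZVP//B3LYP-D3(BJ)/def2-SVP in the gas phase, in electronic energy, above the reactant at its lowest located minimum. The blind forecast of 25.0 kcal/mol for the barrier in electronic energy above the reactant at its lowest located minimum at ωB97M-V/def2-TZVP//B3LYP-D3(BJ)/def2-SVP in the gas phase lies 7.8 kcal/mol under the calculated value.

Zero-point energy is the vibrational energy that a molecule keeps even at absolute zero. Adding this term leads to a barrier of 33.0 kcal/mol at ωB97M-V/def2-TZVP//B3LYP-D3(BJ)/def2-SVP in the gas phase, in electronic energy with zero-point energy, above the reactant at its lowest located minimum. Enthalpy brings a barrier of 31.8 kcal/mol at ωB97M-V/def2-TZVP//B3LYP-D3(BJ)/def2-SVP in the gas phase, in enthalpy, above the reactant at its lowest located minimum. Free energy comes in at a barrier of 36.0 kcal/mol at ωB97M-V/def2-TZVP//B3LYP-D3(BJ)/def2-SVP in the gas phase, in free energy (harmonic, 1 atm), above the reactant at its lowest located minimum. Treating the low modes after Grimme yields a barrier of 34.9 kcal/mol at ωB97M-V/def2-TZVP//B3LYP-D3(BJ)/def2-SVP in the gas phase, in free energy (low modes after Grimme, 1 atm), above the reactant at its lowest located minimum. With the standard state changed, the harmonic treatment stands at a barrier of 36.0 kcal/mol at ωB97M-V/def2-TZVP//B3LYP-D3(BJ)/def2-SVP in the gas phase, in free energy (harmonic, 1 M), above the reactant at its lowest located minimum. The treatment after Grimme then stands at a barrier of 34.9 kcal/mol at ωB97M-V/def2-TZVP//B3LYP-D3(BJ)/def2-SVP in the gas phase, in free energy (low modes after Grimme, 1 M), above the reactant at its lowest located minimum.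

The starting point of the count is a further choice. Starting from the path's own end, the calculation reaches a barrier of 30.4 kcal/mol at ωB97M-V/def2-TZVP//B3LYP-D3(BJ)/def2-SVP in the gas phase, in electronic energy, above the minimum at the reactant end of the path.

Where does the step lead? The path closes with a reaction energy of -38.9 kcal/mol at ωB97M-V/def2-TZVP//B3LYP-D3(BJ)/def2-SVP in the gas phase, in electronic energy, between the minima at the two ends of the path. The same path carries a reaction energy of -35.5 kcal/mol at B3LYP-D3(BJ)/def2-SVP in the gas phase, in electronic energy, between the minima at the two ends of the path. The step has a reaction energy of -41.3 kcal/mol at ωB97M-V/def2-TZVP//B3LYP-D3(BJ)/def2-SVP in the gas phase, in electronic energy, between the reactant and the product, each at its lowest located minimum. The blind forecast of -31.0 kcal/mol for the reaction energy in electronic energy between the reactant and the product, each at its lowest located minimum at ωB97M-V/def2-TZVP//B3LYP-D3(BJ)/def2-SVP in the gas phase lies 10.3 kcal/mol over the calculated value.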